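`COC(=O)[C:2]1=[C:9](Cl)[CH2:4][C:1](=O)[O:8][CH2:5]1`

On the ring carbon C2 sits a methyl ester group, and its double-bond partner C9 carries a chlorine. C4 is a methylene group next to C9, and on its other side stands C1, the ring carbonyl carbon. C1 is bonded to the ring oxygen O8, and O8 is bonded to C5, a second methylene group that closes back onto C2. The ring has six atoms. The step as drawn is `COC(=O)[C:2]1=[C:9](Cl)[CH2:4][C:1](=O)[O:8][CH2:5]1>>COC(=O)[C:2]([C:9](Cl)=[CH2:4])=[CH2:5].O=[C:1]=[O:8]`. As drawn, from left to right, this step is a retro-hetero-Diels-Alder loss of carbon dioxide from a 3,6-dihydro-2-pyranone to a diene.

C4-C1 and C5-O8 break, and carbon dioxide leaves a diene behind. In that diene C4-C9 rises to a double bond, C2-C5 rises to a double bond, and C9-C2 drops to a single bond. In the carbon dioxide O8-C1 rises to a double bond.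

What should a chemist make of this from the drawing alone? The forecaster reasoned that electrons moving around the ring would pass through a single transition state with no intermediate. The path would then run in one stage. The forecaster expected C5-O8 to break ahead of C4-C1 because the double bond growing at C5 and the ester group on C2 should spread the positive charge building on C5, but was mistaken about the ester, which is an electron acceptor on the middle carbon of the allyl unit and cannot spread that charge. C4-C1 was thought to be a stronger and less polar bond that would get little help from the chlorine. The forecaster judged that the new pi bonds would pay for the lost bonds and that the transition state would lie near the middle of the path. The forecaster reasoned that the conjugated diene ester and the stability of carbon dioxide would keep the barrier under that of a simple bond homolysis.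

Now to the calculation. What follows is electronic energy at B3LYP-D3(BJ)/def2-SVP in the gas phase wherever nothing else is named, with each barrier counted from the minimum at the reactant end of the path. The bond orders are of Wiberg's kind, in the IAO basis.

The two bonds to watch are C4-C1 and C5-O8, and at 4% of the stretch of the path in which the bonds change the electronic energy at B3LYP-D3(BJ)/def2-SVP in the gas phase is 13.4 kcal/mol above the minimum at the reactant end of the path, with C4-C1 at 1.54 Å (bond order 0.92), C5-O8 at 1.62 Å (0.84).

Where does the transition state lie? The transition state comes at 54% of the stretch of the path in which the bonds change. The blind forecast that the transition state would be central holds: the two breaking bonds have made 57% of their change in bond order at the transition state, on average: by that measure (under 40% early, over 60% late) it is central; where it lies on the way, in per cent of the stretch, is another measure.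

Do C5-O8 and C4-C1 change together or one after the other? The blind forecast that C5-O8 would change before C4-C1 along the path holds: along the path C5-O8 changes before C4-C1. C5-O8 is half changed at 41% of the stretch of the path in which the bonds change, and C4-C1 is half changed at 58% of that stretch.

How many stages does the path have? The blind forecast that the path would run in one stage holds: the path has a single stage.

How high is the climb? The calculation offers a barrier of 46.0 kcal/mol in electronic energy above the minimum at the reactant end of the path at ωB97M-V/def2-TZVP//B3LYP-D3(BJ)/def2-SVP in the gas phase. Beside it stands a barrier of 41.1 kcal/mol in electronic energy above the minimum at the reactant end of the path at B3LYP-D3(BJ)/def2-SVP in the gas phase. The blind forecast of 35.0 kcal/mol for the barrier in electronic energy above the minimum at the reactant end of the path at B3LYP-D3(BJ)/def2-SVP in the gas phase lies 6.1 kcal/mol under the calculated value.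

Read C4-C1 and C5-O8 once more: at 99% of the stretch of the path in which the bonds change the electronic energy at B3LYP-D3(BJ)/def2-SVP in the gas phase is 21.7 kcal/mol above the minimum at the reactant end of the path, with C4-C1 at 2.39 Å (bond order 0.08), C5-O8 at 2.44 Å (0.03). The point at 99% of that stretch is not the path's end: its energy stands 21.6 kcal/mol above the minimum at the product end of the path. The step comes with a reaction energy of 0.1 kcal/mol in electronic energy between the minima at the two ends of the path at B3LYP-D3(BJ)/def2-SVP in the gas phase.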